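Which groups sit on or next to the reacting atoms of the step `[H]/[N:1]=[C:3](\OC)[CH2:4][CH:2](C)[CH3:5]>>C[CH:2]=[CH2:5].CO[C:3]([NH2:1])=[CH2:4]`? The reactant `[H]/[N:1]=[C:3](/[CH2:4][CH:2](C)[CH3:5])OC` is a methyl imidate. C3 bears a methoxy group, is double-bonded to N1 and is joined to the methylene carbon C4. N1 carries one hydrogen of its own. C4 links C3 to the methine carbon C2, and C2 carries two methyl groups. One of these is unlabelled and the other is C5, which holds the named hydrogen H5.

By its class are meant the steps of two public data sets, computed anew, that share its pattern of bonds formed, broken and changed in order between the same elements.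

Which bonds break and which form? Two bonds break, C5-H5 and C2-C4, and one forms, N1-H5. H5 passes from the methyl carbon C5 to the imine nitrogen N1, and the carbon chain is cut between C2 and C4.

Which atoms take part in the ring? At the saddle point the reacting atoms form a ring of six atoms: N1, C3, C4, C2, C5 and H5. The methoxy group on C3 and the unlabelled methyl group on C2 are not among them.

What comes out of the step? Two molecules come out. The first, `[CH2:5]=[CH:2]C`, is propene: C2-C5 rises to a double bond, and C2 keeps the unlabelled methyl group. In the second, `[CH2:4]=[C:3]([NH2:1])OC`, C4-C3 rises to a double bond, which leaves C4 as a terminal methylene, and C3-N1 drops to a single bond. C3 now bears the methoxy group and an amino group, whose nitrogen N1 holds two hydrogens.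

On geometries from B3LYP-D3(BJ)/def2-SVP throughout: electronic energies in the gas phase, with barriers from the minimum at the reactant end of the path.

Between M06-2X/def2-TZVP and ωB97M-V/def2-TZVP this step's barrier moves by +1.8 kcal/mol: from 55.0 kcal/mol to 56.8 kcal/mol.

For that change the class's median is +1.7 kcal/mol over 41 steps computed alike; eight of ten lie between +0.6 kcal/mol and +2.3 kcal/mol; this step lies inside that span.

What to allow for on a next step of this class computed alike: 1.1 kcal/mol around the barrier at M06-2X/def2-TZVP with the class's median added, as in eight of ten or more of these steps.

This step's own sum, 56.7 kcal/mol, misses its barrier at ωB97M-V/def2-TZVP by 0.1 kcal/mol: within the allowance; with nothing added the two barriers lie 1.8 kcal/mol apart; this step is one of the 41 steps counted.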